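The forecaster could see the two drawn reactants, the drawn product, and the atoms that change partners; it could see no energy, no distance and no optimised geometry. The structures are these: partner A is `C=C[C:7]#[N+:9][O-:5]`, which bears O5, C7 and N9, and partner B is `C[C:8]1=[CH:4]C1`, which bears C4 and C8. In partner A a vinyl group stands on C7, C7 is drawn triply bonded to N9, and N9 carries the formal positive charge beside the formally negative O5. Partner B is a three-membered carbon ring whose double bond joins C4, which bears a hydrogen, and C8, which bears a methyl group. In the product `C=C[C:7]1=[N:9][O:5][C@:8]2(C)C[C@H:4]12` the new bond C7-C4 and the new bond O5-C8 tie the two molecules into a bicycle, in which the three-membered ring shares the edge C4-C8 with a new ring made of C7, N9, O5, C8 and C4. C7-N9 drops to a double bond as drawn, and C4-C8 drops to a single bond. No bond of either reactant is cut.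

From this picture the forecaster reasoned toward a barrier. It reasoned that the ring double bond would give up its planar carbons readily, so that partner B should be an unusually willing reaction partner. The forecaster thought that the vinyl group on C7 extends the conjugation of partner A, and that this would help a little as well. The barrier was therefore expected to lie under that of an ordinary alkene with the same kind of reagent. On the two forming bonds, the forecaster argued that C7-C4 closes at a carbon that carries only hydrogen, so that this contact should be the shorter one at the saddle point. The forecaster assumed that the methyl group on C8 would keep O5 at a greater distance, and that the oxygen end of such a reagent would tend to trail in any case. Finally, the forecaster judged that the reaction should release much energy, so that the transition state would look like the reactants.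

Now the calculation. The reacting atoms form a ring of five atoms at the saddle point, the path has a single stage, and the saddle point has a single imaginary frequency of 419i cm-1. Within that mode, C7-C4 makes up 72% of the stretching of the two forming bonds in the imaginary mode. The optimised saddle point has C7-C4 at 2.29 Å at the transition state, a bond that ends as C7-C4 at 1.49 Å at the product end of the path. On this carbon-carbon distance, the blind forecast of 2.20 Å for C7-C4 at the transition state is 0.09 Å shorter than the calculated value and counts as a hit. The other contact appears as O5-C8 at 2.47 Å, and the finished bond as O5-C8 at 1.42 Å at the product end of the path. The blind forecast of 2.48 Å for O5-C8 at the transition state is 0.01 Å longer than the calculated value and counts as a hit.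

How far have the bonds come at this geometry? A word on the measure: bond orders are Wiberg bond orders in the IAO basis and charges are IAO charges, at B3LYP-D3(BJ)/def2-SVP. By this measure C7-C4 stands at 22% of its change in bond order at the transition state, and O5-C8 stands at 16% of its change in bond order. The bonds that are already present stand at a bond order of 2.09 for C7-N9, a bond order of 1.66 for C4-C8 and a bond order of 1.43 for N9-O5. For the pair of new bonds, the two forming bonds have made 19% of their change in bond order on average, and the calculation assigns a synchronicity of 0.83 at the transition state. Regarding the place of the saddle point along the path, the blind forecast that the transition state would be early holds: the saddle point is early.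

The energies come next, and their convention is stated once: barriers are counted from the complex of the two partners; unless something else is named they are given in electronic energy with zero-point energy, in the gas phase, at B3LYP-D3(BJ)/def2-TZVP//B3LYP-D3(BJ)/def2-SVP. The cost of reaching the saddle point can be split between the two molecules. Bending the chain of C7, N9 and O5 takes 12.7 kcal/mol of electronic energy to distort partner A into its transition-state shape at B3LYP-D3(BJ)/def2-SVP in the gas phase. The other molecule needs 4.3 kcal/mol of electronic energy to distort partner B into its transition-state shape at B3LYP-D3(BJ)/def2-SVP in the gas phase. Against these costs stands an electronic interaction energy of -11.4 kcal/mol between the two distorted partners at the transition state at B3LYP-D3(BJ)/def2-SVP in the gas phase. The electron count of either molecule stays close to neutral, with a net charge of -0.02 e on partner A at the transition state. Across the whole step the computed path has a reaction energy of -56.8 kcal/mol in electronic energy with zero-point energy between the minima at the two ends of the path at B3LYP-D3(BJ)/def2-TZVP//B3LYP-D3(BJ)/def2-SVP in the gas phase. The climb itself comes out as a 12.0 kcal/mol barrier in electronic energy with zero-point energy above the complex of the two partners at B3LYP-D3(BJ)/def2-TZVP//B3LYP-D3(BJ)/def2-SVP in the gas phase. As to its height, the blind forecast of 9.5 kcal/mol for the barrier in electronic energy with zero-point energy above the complex of the two partners at B3LYP-D3(BJ)/def2-TZVP//B3LYP-D3(BJ)/def2-SVP in the gas phase lies 2.5 kcal/mol under the calculated value. For steps of this kind the more reliable ωB97M-V/def2-TZVP puts the reaction energy about 12 kcal/mol lower than B3LYP-D3(BJ)/def2-TZVP does, which would make it about -69 kcal/mol with zero-point energy for this step.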